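`O=C(C[CH3:6])[CH:2]=[O:4]`

What has to happen to the bonds C6-C2, O4-H6, C6-H6 and C2-O4 in the step `O=C(C[CH3:6])[CH:2]=[O:4]>>O=C1C[CH2:6][CH:2]1[OH:4]`? The steps of its class are taken from two public data sets and computed anew: those in which the same pattern of bonds between the same elements forms, breaks and changes in order. Two bonds form, C6-C2 and O4-H6; one breaks, C6-H6; and C2-O4 drops to a single bond. The reactant `[CH3:6]CC(=O)[CH:2]=[O:4]` is an open chain of four carbon atoms with two neighbouring carbonyl groups: a ketone inside the chain and an aldehyde at one end. C2 is the aldehyde carbon. It bears one hydrogen, the double bond to O4 and the bond to the ketone carbon. The ketone carbon also carries an ethyl group, whose methylene carbon stands next to it and whose terminal methyl carbon is C6. C6 bears three hydrogens, and H6 is one of them. Its one carbon neighbour is that methylene carbon. O4 is bonded to C2 alone and carries no hydrogen in the reactant. The reacting atoms thus lie at the two ends of the chain, with C2 at the aldehyde end and C6 at the methyl end. H6 leaves C6 and bonds to O4, and C6 bonds to C2. At the saddle point, C6, H6, O4 and C2 make up a ring of four atoms. The product `O=C1C[CH2:6][CH:2]1[OH:4]` has a new ring of four carbon atoms, and the ketone group now stands in it. C6 is a ring methylene carbon, and C2 bears one hydrogen and a hydroxyl group made of O4 and the former H6. Geometries from B3LYP-D3(BJ)/def2-SVP; on them electronic energies in the gas phase, barriers from the minimum at the reactant end of the path. Between M06-2X/def2-TZVP and ωB97M-V/def2-TZVP this step's barrier moves by -0.3 kcal/mol: from 90.6 kcal/mol to 90.3 kcal/mol. Eight of ten of the 95 steps of its class computed alike show a move between -1.8 kcal/mol and +0.6 kcal/mol, with a median of -0.4 kcal/mol: this step lies inside that span. The class's median move, -0.4 kcal/mol, is small: what counts on a next step of this class computed alike is the allowance: the barrier at M06-2X/def2-TZVP with the median added came within 1.4 kcal/mol of the barrier at ωB97M-V/def2-TZVP in eight of ten or more of these steps. This step's own sum, 90.2 kcal/mol, misses its barrier at ωB97M-V/def2-TZVP by 0.1 kcal/mol: within the allowance; with nothing added the two barriers lie 0.3 kcal/mol apart; this step is one of the 95 steps counted.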